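`[H]/N=[CH:5]\C.C[C:9](=O)[O:2]O`

The ring in which the bonds change has four atoms, C5, H5, C9 and O2, and it stands at the saddle point of this step: `[H]/N=[CH:5]\C.C[C:9](=O)[O:2]O>>C[CH:9]=O.[H]/N=[C:5](\C)[O:2]O`. Read from the drawn structures, the imine `[H]/N=[CH:5]\C` bears on C5 a methyl group, the hydrogen H5 and the double bond to nitrogen. The peracid `C[C:9](=O)[O:2]O` bears on its carbonyl carbon C9 a methyl group, the carbonyl oxygen and O2, and O2 carries the hydroxyl group of the peroxide link. C5-H5 breaks and C9-O2 breaks. C9-H5 forms and O2-C5 forms. Each carbon gives up one partner and takes the other's. The products are acetaldehyde, `CC=O`, and `[H]/N=C(\C)OO`, in which the carbon-nitrogen double bond is still in place.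

The saddle point and the minima on both sides were optimised at B3LYP-D3(BJ)/def2-SVP in gas phase, and every other level named below is a single point on those structures. How high does this saddle point lie above the separated molecules? And how far does that number differ from one level to the next, on structures that stay the same?

The level is B3LYP-D3(BJ)/def2-SVP in the gas phase and the energies are given in electronic energy, unless something else is named; a barrier is counted from the separated molecules. On these structures the calculation gives a barrier of 61.7 kcal/mol in electronic energy above the separated molecules at B3LYP-D3(BJ)/def2-SVP in the gas phase. The same basis set, with the dispersion term set aside, gives a barrier of 67.6 kcal/mol in electronic energy above the separated molecules at B3LYP/def2-SVP//B3LYP-D3(BJ)/def2-SVP in the gas phase. The next single point changes functional and basis set in one move, and it comes to a barrier of 71.7 kcal/mol in electronic energy above the separated molecules at M06-2X/def2-TZVP//B3LYP-D3(BJ)/def2-SVP in the gas phase. Another functional on that same basis set yields a barrier of 71.0 kcal/mol in electronic energy above the separated molecules at ωB97M-V/def2-TZVP//B3LYP-D3(BJ)/def2-SVP in the gas phase.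

The two sides of the step form a separate question, one that leaves the saddle point out. Here the starting figure is a reaction energy of 6.1 kcal/mol in electronic energy between the separate, relaxed molecules of the two sides at B3LYP-D3(BJ)/def2-SVP in the gas phase. With the dispersion term set aside, the computed value is a reaction energy of 6.3 kcal/mol in electronic energy between the separate, relaxed molecules of the two sides at B3LYP/def2-SVP//B3LYP-D3(BJ)/def2-SVP in the gas phase. The two remaining single points yield a reaction energy of 6.6 kcal/mol in electronic energy between the separate, relaxed molecules of the two sides at M06-2X/def2-TZVP//B3LYP-D3(BJ)/def2-SVP in the gas phase and a reaction energy of 6.8 kcal/mol in electronic energy between the separate, relaxed molecules of the two sides at ωB97M-V/def2-TZVP//B3LYP-D3(BJ)/def2-SVP in the gas phase.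

How large is the step from the geometry's own level to each of the others? The dispersion term comes first: at B3LYP-D3(BJ)/def2-SVP, in electronic energy, the D3(BJ) dispersion term lowers the barrier, counted from the separated molecules, by 5.9 kcal/mol. In electronic energy in the gas phase, the change from B3LYP-D3(BJ)/def2-SVP to M06-2X/def2-TZVP//B3LYP-D3(BJ)/def2-SVP raises the barrier, counted from the separated molecules, by 10.0 kcal/mol. For the remaining single point, in electronic energy in the gas phase, the change from B3LYP-D3(BJ)/def2-SVP to ωB97M-V/def2-TZVP//B3LYP-D3(BJ)/def2-SVP raises the barrier, counted from the separated molecules, by 9.2 kcal/mol.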